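`CC[C:3](CCC/[CH:9]=[CH:4]/[CH:1]=[CH2:5])=[CH2:8]`

Two carbon-carbon bonds have to be made in this step, C5-C8 and C9-C3, as the labelled reaction shows: `CC[C:3](CCC/[CH:9]=[CH:4]/[CH:1]=[CH2:5])=[CH2:8]>>CC[C@:3]12CCC[C@H:9]1[CH:4]=[CH:1][CH2:5][CH2:8]2`. Alongside these two, C1-C4 rises to a double bond, and C5-C1, C4-C9 and C8-C3 each drop to a single bond.

In the reactant, C5, C1, C4 and C9 form a chain of four carbons with its double bonds at C5-C1 and C4-C9. C3 carries a double bond to the methylene carbon C8 and also bears an ethyl group. A tether of three methylene groups runs from C3 to C9, so both reacting units belong to one molecule. Each forming bond joins one end of the four-carbon chain to one carbon of C8-C3: C5 goes to C8, and C9 goes to C3.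

As drawn, the product holds a six-membered ring fused to a five-membered ring. The carbons C3, C8, C5, C1, C4 and C9 make up the larger ring, and its one remaining double bond is C1-C4. The smaller ring consists of C3, C9 and the three methylene carbons of the tether. C3 carries the ethyl group in the product as well, now as a quaternary carbon.

As drawn, from left to right, this step is an intramolecular Diels-Alder reaction.

Throughout this discussion, energies are given in electronic energy at B3LYP-D3(BJ)/def2-SVP in the gas phase and a barrier is counted from the minimum at the reactant end of the path, unless something else is named. Likewise, bond orders are Wiberg bond orders in the IAO basis and charges are IAO charges.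

The atoms to watch along the path are C5 and C8, and C9 and C3: at 4% of the stretch of the path in which the bonds change, the electronic energy at B3LYP-D3(BJ)/def2-SVP in the gas phase is 10.5 kcal/mol above the minimum at the reactant end of the path, with C5-C8 at 2.65 Å (bond order 0.07), C9-C3 at 2.70 Å (0.05).

Where does the transition state lie? The transition state lies at 44% of the stretch of the path in which the bonds change. How far have the bond changes come there? Judged by how far the bond changes have come at the transition state, 36% on average (under 40% early, over 60% late), the transition state is early; the per cent of the stretch says where it lies on the way, which is another measure. How high is the transition state? The climb comes out as a 20.4 kcal/mol barrier above the minimum at the reactant end of the path, in electronic energy at B3LYP-D3(BJ)/def2-SVP in the gas phase. Right beside it stands a 25.4 kcal/mol barrier above the minimum at the reactant end of the path, in electronic energy at ωB97M-V/def2-TZVP//B3LYP-D3(BJ)/def2-SVP in the gas phase.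

Along the path the bonds change in one stage. The saddle point has a cis ring fusion at C9-C3.

The two forming bonds, C5-C8 and C9-C3, are again the place to look: at 97% of the stretch of the path in which the bonds change, the electronic energy at B3LYP-D3(BJ)/def2-SVP in the gas phase is 18.4 kcal/mol below the minimum at the reactant end of the path, with C5-C8 at 1.58 Å (bond order 0.98), C9-C3 at 1.80 Å (0.87). At 97% of that stretch the path is not yet at its end: the energy there lies 18.2 kcal/mol above the minimum at the product end of the path. The step has a reaction energy that comes to -36.6 kcal/mol between the minima at the two ends of the path, in electronic energy at B3LYP-D3(BJ)/def2-SVP in the gas phase.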